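`C=CC[N:3]=[N+:8]=[N-:5].FC[C:4]#[CH:9]>>C=CC[n:3]1[n:8][n:5][c:4](CF)[cH:9]1`

`C=CC[N:3]=[N+:8]=[N-:5].COCC[C:4]#[CH:9]>>C=CC[n:3]1[n:8][n:5][c:4](CCOC)[cH:9]1`

Read from left to right, both reactions drawn here are of one class: each is a 1,3-dipolar cycloaddition of an azide to an alkyne.

The single change between the two structures lies on the alkyne: the methylene carbon bonded to C4 carries a fluorine atom in the fluoro member and a methoxymethyl group in the methoxymethyl member. C4 is a reacting atom, and the changed group stands on its neighbouring carbon, one atom away from it. The azide is the same in both reactions: allyl azide, whose chain of three nitrogen atoms runs from N3, bonded to the allyl carbon, through the central N8 to the terminal N5. Each alkyne is terminal, with a hydrogen atom on C9 and the side chain on C4. In both reactions two bonds form, N3-C9 and N5-C4, and no bond breaks. The triple bond C9-C4 and the azide link N8-N5 both end up as bonds of the new ring. Each product is a five-membered triazole ring made up of N3, N8, N5, C4 and C9. In it N3 carries the allyl group with its alkene untouched, C9 keeps its hydrogen atom, and C4 keeps its side chain.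

Both levels are asked on one set of geometries, optimised at B3LYP-D3(BJ)/def2-SVP; the two barriers have one kind of zero: the separated molecules; no lower barrier is named where the two lie within 1.0 kcal/mol; all barriers here are electronic energies in the gas phase.

At B3LYP/def2-SVP one finds a barrier of 16.9 kcal/mol for the fluoro member and of 21.5 kcal/mol for the methoxymethyl member: the two lie 4.6 kcal/mol apart, and the fluoro member has the lower barrier.

The fluoro member's barrier stands at 11.1 kcal/mol and the methoxymethyl member's at 14.5 kcal/mol at B3LYP-D3(BJ)/def2-SVP; between the two lies a gap of 3.4 kcal/mol, the fluoro member being the lower.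

Between B3LYP/def2-SVP and B3LYP-D3(BJ)/def2-SVP the two barriers move by -5.8 kcal/mol (the fluoro member) and -7.0 kcal/mol (the methoxymethyl member); the gap, the methoxymethyl member's barrier less the fluoro member's, goes from +4.6 kcal/mol to +3.4 kcal/mol: a move of 1.2 kcal/mol.

Taking the counted pairs of the class together, 420 pairs of 327 reactions, a single barrier moves by a median of 6.4 kcal/mol, the gap of a pair by a median of 0.6 kcal/mol, signs left aside; eight of ten gaps keep within 1.4 kcal/mol; 213 of the pairs have a gap that is called at B3LYP/def2-SVP: at B3LYP-D3(BJ)/def2-SVP the order is kept in 163 of these, turned round in 7 and too close to call in 43; the count holds this pair too.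

Should a further pair of this class come up, the gap at B3LYP/def2-SVP stands for the gap at B3LYP-D3(BJ)/def2-SVP, give or take 1.4 kcal/mol in eight cases of ten; against a gap's 0.6 kcal/mol, a barrier's own median move is 6.4 kcal/mol: twice as much or more; these numbers are on the change of level alone, not on how true either level is.

The gap of this pair moves by 1.2 kcal/mol, which lies within the 1.4 kcal/mol of eight in ten; the order of the two holds, with the fluoro member the lower at B3LYP/def2-SVP as at B3LYP-D3(BJ)/def2-SVP.

How often such an estimate holds was counted on some computed cases of the class; for further cases it may hold less often.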